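`CO/[CH:7]=[CH:1]\[CH:9]=[CH2:5].O=C1OC[CH:2]=[CH:8]1`

Six carbon atoms, C5, C9, C1, C7, C8 and C2, make up the ring in which every bond of this step changes. Four of them belong to the diene `[CH2:5]=[CH:9]/[CH:1]=[CH:7]\OC`, which carries a methoxy group on C7. The other two, C2 and C8, are the ring alkene of the lactone `O=C1[CH:8]=[CH:2]CO1`, where C8 stands next to the carbonyl carbon. The labelled equation is `CO/[CH:7]=[CH:1]\[CH:9]=[CH2:5].O=C1OC[CH:2]=[CH:8]1>>CO[C@H:7]1[CH:1]=[CH:9][CH2:5][C@@H:2]2COC(=O)[C@H:8]12`. Read from the drawn structures, C5-C2 forms and C7-C8 forms. C9-C1 rises to a double bond. C5-C9 drops to a single bond, C1-C7 drops to a single bond, and C2-C8 drops to a single bond. The product `CO[C@H]1C=CC[C@@H]2COC(=O)[C@@H]21` thus holds a new cyclohexene fused to the lactone ring. At the saddle point the reacting atoms form a ring of six atoms, and its shape is endo.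

The saddle point and the minima on both sides were optimised at B3LYP-D3(BJ)/def2-SVP in the gas phase; the other levels enter as single points on these structures. What remains open is a matter of numbers. How high is the barrier at the level of the geometries? What does each of the other two levels give for the same saddle point? By how much does each differ from the geometry's own level?

As a convention for what comes next, energies are given in electronic energy at B3LYP-D3(BJ)/def2-SVP in the gas phase, unless something else is named, and a barrier is counted from the separated molecules. For the approach of the two molecules, on the geometries optimised at B3LYP-D3(BJ)/def2-SVP, the saddle point's and those of the minima on both sides, the barrier in electronic energy above the separated molecules in the gas phase comes to 14.1 kcal/mol at B3LYP-D3(BJ)/def2-SVP, 18.0 kcal/mol at M06-2X/6-311+G(d,p) and 20.3 kcal/mol at ωB97X-D/6-311+G(d,p).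

The energy of the whole step is a separate matter. The level of the geometries yields a reaction energy of -38.7 kcal/mol in electronic energy between the separate, relaxed molecules of the two sides at B3LYP-D3(BJ)/def2-SVP in the gas phase. The next level returns a reaction energy of -40.8 kcal/mol in electronic energy between the separate, relaxed molecules of the two sides at M06-2X/6-311+G(d,p)//B3LYP-D3(BJ)/def2-SVP in the gas phase. At the remaining level the calculation finds a reaction energy of -41.8 kcal/mol in electronic energy between the separate, relaxed molecules of the two sides at ωB97X-D/6-311+G(d,p)//B3LYP-D3(BJ)/def2-SVP in the gas phase.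

There remain the shifts of the barrier against the geometry's own level, taken in the same order. Going from B3LYP-D3(BJ)/def2-SVP to M06-2X/6-311+G(d,p)//B3LYP-D3(BJ)/def2-SVP, in electronic energy in the gas phase, raises the barrier, counted from the separated molecules, by 3.9 kcal/mol. Going from B3LYP-D3(BJ)/def2-SVP to ωB97X-D/6-311+G(d,p)//B3LYP-D3(BJ)/def2-SVP, in electronic energy in the gas phase, raises the barrier, counted from the separated molecules, by 6.2 kcal/mol.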